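`CC[N:1]([OH:9])[CH2:2][C:6](C)=O`

The ring of atoms in which the bonds change has four members at the saddle point: N1, C2, C6 and O9. In the reactant `CC[N:1]([OH:9])[CH2:2][C:6](C)=O` three of its edges are already there as drawn bonds. The hydroxyl oxygen O9 sits on N1, N1 carries the methylene carbon C2, and C2 is joined to the carbonyl carbon C6 of the acetyl group. The fourth edge is missing, and the step supplies it: C6-O9 forms. In the same step C2-C6 breaks and N1-O9 breaks, while C2-N1 rises to a double bond. The hydroxyl group thus passes from nitrogen to the acyl carbon with its hydrogen still attached, and the molecule comes apart into `CC(=O)O` and `C=NCC`.

The structures settle which bonds change. They leave the energies open. How high is the saddle point above the reactant minimum, and how much does that number depend on the level at which it is evaluated? The saddle point and the minima on both sides of it were optimised at one level, and every other level enters as a single point on those structures. For the convention used below, the level is B3LYP-D3(BJ)/def2-SVP in the gas phase and the energies are given in electronic energy, unless something else is named; a barrier is counted from the minimum at the reactant end of the path.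

At the geometry's own level the calculation finds a barrier in electronic energy above the minimum at the reactant end of the path at B3LYP-D3(BJ)/def2-SVP in the gas phase that comes to 48.7 kcal/mol. The products side of the path is described by a -35.8 kcal/mol reaction energy in electronic energy between the minima at the two ends of the path at B3LYP-D3(BJ)/def2-SVP in the gas phase.

The nearest variant by name leaves out the dispersion correction, and here the result is a barrier in electronic energy above the minimum at the reactant end of the path at B3LYP/def2-SVP//B3LYP-D3(BJ)/def2-SVP in the gas phase that comes to 49.2 kcal/mol. For this pair, at B3LYP-D3(BJ)/def2-SVP, in electronic energy, the D3(BJ) dispersion term moves the barrier, counted from the minimum at the reactant end of the path, by 0.5 kcal/mol, which counts as about the same. The accompanying value for the whole step is a -36.9 kcal/mol reaction energy in electronic energy between the minima at the two ends of the path at B3LYP/def2-SVP//B3LYP-D3(BJ)/def2-SVP in the gas phase.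

The next level differs in its name on both sides of the slash. What does it make of the same saddle point? It yields a barrier in electronic energy above the minimum at the reactant end of the path at M06-2X/def2-TZVP//B3LYP-D3(BJ)/def2-SVP in the gas phase that comes to 58.1 kcal/mol, alongside a -34.1 kcal/mol reaction energy in electronic energy between the minima at the two ends of the path at M06-2X/def2-TZVP//B3LYP-D3(BJ)/def2-SVP in the gas phase. Set against the level of the optimisation, going from B3LYP-D3(BJ)/def2-SVP to M06-2X/def2-TZVP//B3LYP-D3(BJ)/def2-SVP, in electronic energy in the gas phase, raises the barrier, counted from the minimum at the reactant end of the path, by 9.4 kcal/mol.

The remaining level is treated in the same way. Its single points return a barrier in electronic energy above the minimum at the reactant end of the path at ωB97M-V/def2-TZVP//B3LYP-D3(BJ)/def2-SVP in the gas phase that comes to 54.6 kcal/mol, and for the step as a whole a -34.3 kcal/mol reaction energy in electronic energy between the minima at the two ends of the path at ωB97M-V/def2-TZVP//B3LYP-D3(BJ)/def2-SVP in the gas phase. As for the shift, going from B3LYP-D3(BJ)/def2-SVP to ωB97M-V/def2-TZVP//B3LYP-D3(BJ)/def2-SVP, in electronic energy in the gas phase, raises the barrier, counted from the minimum at the reactant end of the path, by 5.9 kcal/mol.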